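Which groups sit on or next to the reacting atoms of `CC[C:1]1=[CH:6][CH:9]=[CH:8]C1.C[N:7]=[O:3]>>CC[C@@:1]12C[C@@H:8]([CH:9]=[CH:6]1)[N:7](C)[O:3]2`? The step drawn here, read from left to right, is a hetero-Diels-Alder reaction of a diene with a heterodienophile.

The diene is a five-membered carbon ring with an ethyl group on C1. C1 is double-bonded to C6, C6 is single-bonded to C9, and C9 is double-bonded to C8. C6, C9 and C8 each carry one hydrogen, and a ring methylene links C8 back to C1. The heterodienophile has a methyl group on N7, and N7 is double-bonded to O3.

Which bonds are new on the product side, and which are gone? Two bonds form: C8-N7 and C1-O3. None breaks. C6-C1 drops to a single bond, and so does C8-C9. C9-C6 rises to a double bond. N7-O3 drops to a single bond.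

What is the product? It is a single bicyclic molecule, `CC[C@:1]12[CH:6]=[CH:9][C@H:8](C1)[N:7](C)[O:3]2`, with C1 and C8 as bridgeheads. The methylene is the one-atom bridge between them, C6 and C9 form one two-atom bridge, and O3 and N7 form the other. C1 bears the ethyl group, O3, C6 and the methylene. C8 bears its hydrogen, N7, C9 and the methylene. N7 bears the methyl group, O3 and C8. As drawn, C1 and C8 are stereocentres.

Reaction energies are differences between the separate, relaxed molecules of the two sides; only the level of the energy changes: the geometries are those of B3LYP-D3(BJ)/def2-SVP; all energies are electronic energies in the gas phase. At B3LYP/def2-SVP this step's reaction energy is -13.6 kcal/mol; at B3LYP-D3(BJ)/def2-SVP it is -20.1 kcal/mol: the reaction energy shifts by -6.5 kcal/mol. Among the 648 steps counted for this class, the same change of level shifts the reaction energy by -6.7 kcal/mol in the median, by -8.3 kcal/mol to -5.1 kcal/mol in eight of ten; this step, one of those counted, lies inside that span. Given a further step of the class, take 6.7 kcal/mol off its reaction energy at B3LYP/def2-SVP to estimate the one at B3LYP-D3(BJ)/def2-SVP, give or take 1.6 kcal/mol (how far the span above reaches from its median); that margin is on the change of level alone. On this step: -13.6 kcal/mol less 6.7 kcal/mol gives -20.3 kcal/mol; the calculation at B3LYP-D3(BJ)/def2-SVP has -20.1 kcal/mol, 0.2 kcal/mol away, inside the margin.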